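`C[S@:7](=[O:8])[C:5]1(c2cccnc2)CCC[CH2:3]1>>C[S:7][OH:8].c1cncc([C:5]2=[CH:3]CCC2)c1`

`CN(C)C(=O)[C:5]1([S@@:7](C)=[O:8])CCC[CH2:3]1>>CN(C)C(=O)[C:5]1=[CH:3]CCC1.C[S:7][OH:8]`

The two reactions drawn here belong to one class: read from left to right, each is a sulfoxide syn elimination.

The single change between the two structures is the group on C5: a pyridine ring in the 3-pyridyl member, an amide group in the dimethylcarbamoyl member. Each starting molecule is a sulfoxide built on a cyclopentane ring. C5 is a ring carbon with no hydrogen, and it carries the changed group and the sulfur S7. S7 bears a methyl group and the oxygen O8. C3 is the ring neighbour of C5 and carries the hydrogen H3. In both reactions O8 takes H3 from C3: H3-O8 forms, while H3-C3 and C5-S7 break. C3-C5 rises to a double bond, and S7-O8 drops to a single bond. The changed group stands directly on C5, an atom that loses a bond. The 3-pyridyl group is joined there through a ring carbon, with one ring carbon between it and the ring nitrogen. The dimethylcarbamoyl group is joined through its carbonyl carbon, which also bears an oxygen and a dimethylamino nitrogen. The sulfur part leaves as methanesulfenic acid, with S7 holding the methyl group and O8, and O8 holding the former H3. The other product is a cyclopentene with the changed group on its alkene carbon C5.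

One set of geometries, from B3LYP-D3(BJ)/def2-SVP, serves both kinds of energy, and the harmonic frequencies come from there too; at 1.0 kcal/mol or less a gap counts as too close to call; the level B3LYP-D3(BJ)/def2-SVP and the gas phase apply to every barrier here; the zero of both barriers is the reactant at its lowest located minimum; for the free energies every molecule counts as an ideal gas at 1 atm and 298.15 K.

In electronic energy the barrier is 21.3 kcal/mol for the 3-pyridyl member and 20.7 kcal/mol for the dimethylcarbamoyl member, a gap of 0.6 kcal/mol: too close to call.

In free energy one finds a barrier of 17.5 kcal/mol for the 3-pyridyl member and of 16.3 kcal/mol for the dimethylcarbamoyl member: the dimethylcarbamoyl member has the lower barrier, by 1.2 kcal/mol.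

The 3-pyridyl member's barrier moves by -3.8 kcal/mol from electronic energy to free energy, the dimethylcarbamoyl member's by -4.4 kcal/mol; with its sign, as the dimethylcarbamoyl member's barrier less the 3-pyridyl member's, the gap reads -0.6 kcal/mol and then -1.2 kcal/mol: a move of 0.6 kcal/mol.

For the 71 pairs counted in this class, which 85 reactions make up, barriers move by 4.3 kcal/mol in the median, gaps by 0.6 kcal/mol, each taken without its sign; in eight of ten pairs the gap moves by 1.4 kcal/mol at most; 41 of the pairs have a gap that is called in electronic energy: in free energy the order is kept in 33 of these, turned round in none and too close to call in 8; the class's count takes in this pair too.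

Should a further pair of this class come up, the gap in electronic energy carries over to free energy as it is, within 1.4 kcal/mol in eight cases of ten; a single barrier is another matter: its median move, 4.3 kcal/mol, is at least twice the gap's, 0.6 kcal/mol; how true the harmonic treatment is lies outside these numbers.

With 0.6 kcal/mol, the move of this pair's gap lies within the allowance of 1.4 kcal/mol; in electronic energy the two are too close to call; in free energy the dimethylcarbamoyl member has the lower barrier.

How often such an estimate holds was counted on some computed cases of the class; for further cases it may hold less often.

The electronic barriers are better taken from ωB97M-V/def2-TZVP, which on the same geometries gives 36.1 kcal/mol for the 3-pyridyl member and 33.5 kcal/mol for the dimethylcarbamoyl member. By those values the dimethylcarbamoyl member has the lower barrier.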